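`C[C:1]1=[C:3](c2ccccc2F)[CH2:4][O:7][S@:8](=O)[CH2:2]1>>C[C:1]([C:3](c1ccccc1F)=[CH2:4])=[CH2:2].O=[S:8]=[O:7]`

`COC(=O)[C:3]1=[C:1](C)[CH2:2][S@:8](=O)[O:7][CH2:4]1>>COC(=O)[C:3]([C:1](C)=[CH2:2])=[CH2:4].O=[S:8]=[O:7]`

As drawn, from left to right, either reaction is a retro-hetero-Diels-Alder loss of sulfur dioxide from a sultine to a diene.

What stays the same in both: the starting molecule is a six-membered ring, running C1, C2, S8, O7, C4, C3 and back to C1, with a double bond between C1 and C3. C2 and C4 are methylene carbons, C1 carries a methyl group, and S8 carries an oxygen outside the ring as well as its ring neighbours C2 and O7.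

Bond changes, the same for both: C2-S8 breaks and C4-O7 breaks, which opens the ring into two pieces. No new bond joins atoms that were apart. The remaining changes sit on bonds already there: C1-C3 drops to a single bond, C2-C1 rises to a double bond, C3-C4 rises to a double bond, and O7-S8 rises to a double bond.

The one group that differs sits on C3. In the 2-fluorophenyl member, C3 carries a benzene ring with fluorine on the carbon next to the point of attachment. In the methoxycarbonyl member, C3 carries a methyl ester, attached through its carbonyl carbon. C3 belongs to neither breaking bond, but it is directly bonded to C4, one end of the breaking C4-O7.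

Products: sulfur dioxide, which holds S8 and O7, and a diene with methylene ends C2 and C4, the methyl group on C1 and the varied group on C3.

Both levels use one set of geometries, optimised at B3LYP-D3(BJ)/def2-SVP; for either member a barrier is the height above the reactant at its lowest located minimum; at 1.0 kcal/mol or less a gap counts as too close to call; all barriers here are electronic energies in the gas phase. Each member's transition state is the exo one; the endo paths are not compared here.

At B3LYP-D3(BJ)/def2-SVP the calculation gives 20.8 kcal/mol for the 2-fluorophenyl member and 18.9 kcal/mol for the methoxycarbonyl member: the two lie 1.9 kcal/mol apart, and the methoxycarbonyl member has the lower barrier.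

The barriers at B3LYP-D3(BJ)/def2-TZVP are 16.9 kcal/mol for the 2-fluorophenyl member and 15.3 kcal/mol for the methoxycarbonyl member; the gap is 1.6 kcal/mol, and the lower barrier is the methoxycarbonyl member's.

Going from B3LYP-D3(BJ)/def2-SVP to B3LYP-D3(BJ)/def2-TZVP, the barrier of the 2-fluorophenyl member moves by -3.9 kcal/mol, that of the methoxycarbonyl member by -3.6 kcal/mol; the gap between the two, counted as the methoxycarbonyl member's barrier less the 2-fluorophenyl member's, changes from -1.9 kcal/mol to -1.6 kcal/mol, by 0.3 kcal/mol.

Taking the counted pairs of the class together, 289 pairs of 249 reactions, the same change of level moves a barrier by 4.3 kcal/mol in the median and a pair's gap by 0.4 kcal/mol, sizes without sign; eight of ten gaps move by 0.9 kcal/mol or less; where the gap is called at B3LYP-D3(BJ)/def2-SVP, in 148 pairs, the order holds at B3LYP-D3(BJ)/def2-TZVP in 131, turns in none and is too close to call in 17; this pair is among those counted.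

As for a further pair of this class, the estimate of the gap at B3LYP-D3(BJ)/def2-TZVP is the gap at B3LYP-D3(BJ)/def2-SVP, to within 0.9 kcal/mol in eight cases of ten; against a gap's 0.4 kcal/mol, a barrier's own median move is 4.3 kcal/mol: twice as much or more; what is counted is what the change of level does to a pair's gap, not the error of either level.

This pair's gap moves by 0.3 kcal/mol, within the allowance of 0.9 kcal/mol; the order of the two holds, with the methoxycarbonyl member the lower at B3LYP-D3(BJ)/def2-SVP as at B3LYP-D3(BJ)/def2-TZVP.

How often such an estimate holds was counted on some computed cases of the class; for further cases it may hold less often.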